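Two bonds have to be made in `FC(F)(F)[C:9]#[N+:2][O-:3].c1csc([CH:7]=[O:4])c1>>FC(F)(F)[C:9]1=[N:2][O:3][C@@H:7](c2cccs2)[O:4]1`: C9-O4 and O3-C7. None is drawn as breaking. Even so, the drawing asks for changes in the bonds already there: C9-N2 drops to a double bond, and O4-C7 drops to a single bond. C9, N2, O3, C7 and O4 end up as a ring of five atoms, with the trifluoromethyl group on C9 and the thiophene ring on C7. The step drawn here, read from left to right, is a 1,3-dipolar cycloaddition of a nitrile oxide to a carbonyl group.

What has to be known before anyone quotes "the barrier" of this step? Which kind of energy is meant, and where does the count begin? A number with neither attached says nothing, so the terms come first. The level is ωB97M-V/def2-TZVP//B3LYP-D3(BJ)/def2-SVP in the gas phase, the energies are given in electronic energy and a barrier is counted from the separated molecules, unless something else is named.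

Start with the plainest quantity: the calculation finds a barrier that comes to 15.4 kcal/mol above the separated molecules, in electronic energy at ωB97M-V/def2-TZVP//B3LYP-D3(BJ)/def2-SVP in the gas phase. That figure treats the nuclei as motionless, and a sceptic asks what happens once they vibrate. Zero-point energy is the vibrational energy that a molecule keeps even at absolute zero. With that term included, the saddle point carries a barrier that comes to 15.9 kcal/mol above the separated molecules, in electronic energy with zero-point energy at ωB97M-V/def2-TZVP//B3LYP-D3(BJ)/def2-SVP in the gas phase. Is heat content the next thing to check? Enthalpy brings a barrier that comes to 15.5 kcal/mol above the separated molecules, in enthalpy at ωB97M-V/def2-TZVP//B3LYP-D3(BJ)/def2-SVP in the gas phase.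

Two molecules become one here, so the free energy has to be asked for as well. The harmonic treatment returns a barrier that comes to 29.5 kcal/mol above the separated molecules, in free energy (harmonic, 1 atm) at ωB97M-V/def2-TZVP//B3LYP-D3(BJ)/def2-SVP in the gas phase. How much rests on the handling of the low modes? Treated after Grimme, they give a barrier that comes to 30.0 kcal/mol above the separated molecules, in free energy (low modes after Grimme, 1 atm) at ωB97M-V/def2-TZVP//B3LYP-D3(BJ)/def2-SVP in the gas phase. And what does the choice of standard state do? In the harmonic treatment, the other standard state returns a barrier that comes to 27.7 kcal/mol above the separated molecules, in free energy (harmonic, 1 M) at ωB97M-V/def2-TZVP//B3LYP-D3(BJ)/def2-SVP in the gas phase. With the Grimme treatment, the calculation arrives at a barrier that comes to 28.1 kcal/mol above the separated molecules, in free energy (low modes after Grimme, 1 M) at ωB97M-V/def2-TZVP//B3LYP-D3(BJ)/def2-SVP in the gas phase.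

One assumption is still unexamined: must the count begin from molecules that are apart? The two partners also form a complex, and this minimum at the reactant end of the path is a starting point of its own. Counted from there, the electronic figure is a barrier that comes to 19.3 kcal/mol above the complex of the two partners, in electronic energy at ωB97M-V/def2-TZVP//B3LYP-D3(BJ)/def2-SVP in the gas phase. The corresponding free energy is a barrier that comes to 20.5 kcal/mol above the complex of the two partners, in free energy (low modes after Grimme, 1 M) at ωB97M-V/def2-TZVP//B3LYP-D3(BJ)/def2-SVP in the gas phase.

How far apart do the two zeros lie? Counted from the complex of the two partners the barrier in electronic energy at B3LYP-D3(BJ)/def2-SVP in the gas phase is 6.5 kcal/mol higher than counted from the separated molecules. One caution: in a basis of this size each partner borrows the other's basis functions once the two are close, which lowers the complex and the transition state by a few kcal/mol against the separated molecules (basis-set superposition).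

Where does the step lead? The path shows a -21.1 kcal/mol reaction energy between the minima at the two ends of the path, in electronic energy at B3LYP-D3(BJ)/def2-SVP in the gas phase. The step delivers a -33.1 kcal/mol reaction energy between the minima at the two ends of the path, in electronic energy at ωB97M-V/def2-TZVP//B3LYP-D3(BJ)/def2-SVP in the gas phase.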